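What changes in the step `CC[C:4](C)=[N+:9]=[N-:7].C[CH:5]=[CH2:2]>>CC[C@:4]1(C)[N:9]=[N:7][C@@H:5](C)[CH2:2]1`, between which atoms, and where does its barrier stand among the steps of its class?

The diazo compound `CC[C:4](C)=[N+:9]=[N-:7]` carries two alkyl groups on its carbon C4, a methyl group and an ethyl group, and C4 bears no hydrogen. C4 is double-bonded to N9, the middle nitrogen, which carries the formal positive charge. N9 is double-bonded to the end nitrogen N7, which carries the formal negative charge. The alkene `[CH2:2]=[CH:5]C` is propene: its double bond joins C2, a methylene end with two hydrogens, to C5, which bears one hydrogen and a methyl group.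

The step drawn here, read from left to right, is a 1,3-dipolar cycloaddition of a diazo compound to an alkene.

The reacting ends are C4 and N7 of the diazo compound and C2 and C5 of the alkene. Two bonds form: C4-C2 joins the diazo carbon to the methylene end, and N7-C5 joins the end nitrogen to the carbon that bears the methyl group. C4-N9 drops to a single bond, and C2-C5 drops to a single bond. N9-N7 is drawn double on both sides of the arrow. The product is new in its five-membered ring of C4, N9, N7, C5 and C2, and it carries no formal charge. C4 now bears the methyl group, the ethyl group, N9 and C2; C5 bears its methyl group, its hydrogen, N7 and C2. Both are drawn as stereocentres.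

On geometries from B3LYP-D3(BJ)/def2-SVP throughout: electronic energies in the gas phase, with barriers from the separated molecules. The barrier of this step: 9.4 kcal/mol at B3LYP-D3(BJ)/def2-SVP; 12.7 kcal/mol at ωB97M-V/def2-TZVP; the move, +3.3 kcal/mol. That move has a median of +4.0 kcal/mol in its class (633 steps computed alike) and runs from +3.2 kcal/mol to +5.8 kcal/mol in eight of ten: this step lies inside that span. What to allow for on a next step of this class computed alike: 1.8 kcal/mol around the barrier at B3LYP-D3(BJ)/def2-SVP with the class's median added, as in eight of ten or more of these steps. For this step the sum is 13.4 kcal/mol and the barrier at ωB97M-V/def2-TZVP 12.7 kcal/mol: 0.7 kcal/mol apart, within the allowance.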